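Could you take me through this step from its drawing, and then on to its numbers?

Start with the drawing: `O=[C:9]=[CH:1]Br.CC(C(C)C)=[C:7]=[O:2]>>C/C(C(C)C)=[C:7]1\[C@H:1](Br)[C:9](=O)[O:2]1`. As drawn, from left to right, this step is a [2+2] cycloaddition of two ketenes to a 4-alkylidene beta-lactone (the diketene type).

Look at what sits at the reacting atoms. The molecule on the left, `O=[C:9]=[CH:1]Br`, is a ketene with C9 as its central carbon, and its terminal carbon C1 bears the bromine. The other molecule, `CC(C(C)C)=[C:7]=[O:2]`, is a ketene with C7 as its central carbon and O2 as its oxygen, and the carbon next to C7 bears a methyl group and an isopropyl group.

The right side holds one molecule, `C/C(C(C)C)=[C:7]1\[C@H:1](Br)[C:9](=O)[O:2]1`. It contains a four-membered ring. The ring atoms run C1, C7, O2, C9 and back to C1. Two bonds form. C1-C7 is a new bond from the bromine-bearing carbon to the central carbon of the alkyl-substituted ketene. C9-O2 is a new bond from the central carbon of the bromoketene to the oxygen of its partner. C1-C9 drops to a single bond, and C7-O2 drops to a single bond. C1 is drawn as a stereocentre with a defined configuration, and the double bond at C7 outside the ring is drawn with a defined geometry.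

The level is B3LYP-D3(BJ)/def2-SVP in the gas phase, for geometries and harmonic frequencies too; both reaction energies are taken between the separate, relaxed molecules of the two sides, the reactant side's energy being taken off the product side's; in this class two molecules become one; each species counts as an ideal gas at 1 atm, 298.15 K. This step has an electronic reaction energy of -35.5 kcal/mol; in free energy it stands at -18.8 kcal/mol: a correction of +16.7 kcal/mol. Two molecules end as one, so free motion has turned into vibration: the entropy term alone comes to +13.7 kcal/mol; beside the entropy term stands +3.0 kcal/mol of zero-point energy and thermal enthalpy. Across all classes, over 22,021 computed steps in which two molecules become one (none larger than 28 non-hydrogen atoms), the corrections have their median at +18.1 kcal/mol; +16.1 kcal/mol to +19.7 kcal/mol holds four in five; for a step whose class is not counted, that gives: electronic reaction energy plus 18.1 kcal/mol, margin 2.0 kcal/mol. The margin is too narrow for some kinds of joining, though, whose correction is only about 15 kcal/mol. +17.4 kcal/mol is the median correction of 134 counted steps of this one class; four in five of them lie from +16.9 kcal/mol to +18.1 kcal/mol; this step lies under that range. The reaction energy in free energy of a further step of this class is estimated by its electronic reaction energy plus 17.4 kcal/mol, the margin being 0.7 kcal/mol, as far as that range reaches from the median; neither margin says how accurate a reaction energy is at this level: each measures the spread of the correction. The coarser rule, worked on this step, gives -17.4 kcal/mol where the calculation has -18.8 kcal/mol: 1.4 kcal/mol apart, inside the coarser rule's margin of 2.0 kcal/mol. By the class's median, -35.5 kcal/mol plus 17.4 kcal/mol, the estimate for this step is -18.1 kcal/mol: a gap of 0.7 kcal/mol to the computed -18.8 kcal/mol, inside the class's margin of 0.7 kcal/mol; of the two the class's rule lands nearer; a step beyond the end of the class's range that lies nearer the median can still lie inside the class's margin, which is that range's longer side.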